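Which groups sit on the reacting atoms? The alkyne `C[C:5]#[C:4]Br` carries bromine on C4 and a methyl group on C5. The other reactant is `CC(C)/[CH:3]=[S+:1]/[O-:6]` in one reaction and `COC/[CH:3]=[S+:1]/[O-:6]` in the other: a chain of C3, S1 and O6, with a single group on C3.

Which bonds must form? C3-C5 forms and O6-C4 forms, and the product `C[C:5]1=[C:4](Br)[O:6][S:1][C@H:3]1C(C)C` holds a five-membered ring of C3, S1, O6, C4 and C5.

What is changed? The group on C3 alone: isopropyl in one member, methoxymethyl in the other. It stands directly on an atom that gains a bond. The isopropyl group branches at the carbon joined to C3. The methoxymethyl group has a methylene there, and that methylene carries an ether oxygen.

What might this change do? The forecaster reasoned that the two methyl groups of the isopropyl branch would stand in the way of the alkyne at C3. It thought that the methoxymethyl group would pull some electron density away from C3. It argued that the slim methoxymethyl group would leave the approach open. The forecaster judged that this relief should outweigh the inductive penalty. It expected the methoxymethyl member to have the lower barrier by a small margin.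

Energies are given in electronic energy at ωB97M-V/def2-TZVP//B3LYP-D3(BJ)/def2-SVP in the gas phase, unless something else is named, and a barrier is counted from the separated molecules. The blind forecast that the methoxymethyl member would have the lower barrier does not hold: the barrier in electronic energy above the separated molecules at ωB97M-V/def2-TZVP//B3LYP-D3(BJ)/def2-SVP in the gas phase for the isopropyl member, 24.1 kcal/mol, is lower than that for the methoxymethyl member, 25.7 kcal/mol. On the size of the difference, the blind forecast of 1.2 kcal/mol for the gap by which the methoxymethyl member would lie below the other, both barriers taken in electronic energy above the separated molecules at ωB97M-V/def2-TZVP//B3LYP-D3(BJ)/def2-SVP in the gas phase, came out 2.8 kcal/mol too large. Read from one member to the other, the barrier in electronic energy above the separated molecules at ωB97M-V/def2-TZVP//B3LYP-D3(BJ)/def2-SVP in the gas phase of the methoxymethyl member lies 1.6 kcal/mol above that of the isopropyl member.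

What does the transition state look like at C3, where the group stands? The reacting atoms of each member form a ring of five atoms at this point. The calculation has a C3-C5 distance of 2.31 Å at the transition state of the isopropyl member and a C3-C5 distance of 2.28 Å at the transition state of the methoxymethyl member.

The other new bond joins O6 to C4. In the optimised structures, O6-C4 at the transition state of the isopropyl member, 2.14 Å, is shorter than that bond at the transition state of the methoxymethyl member, 2.21 Å.

Lengths give one view of the forming bonds, and bond orders give another: bond orders are Wiberg bond orders in the IAO basis, at B3LYP-D3(BJ)/def2-SVP. How far have the two bonds come? The mean share of their change in bond order that the two forming bonds have made at the transition state of the isopropyl member, 28%, and that at the transition state of the methoxymethyl member, 27%, are about the same, and the transition state is early in both members.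

How evenly do they change? C3-C5 and O6-C4 are about equally far along at the transition state of the isopropyl member, and the synchronicity at the transition state of the methoxymethyl member, 0.87, is smaller than that at the transition state of the isopropyl member, 0.93.

Where does the step end? The reaction energy in electronic energy between the separate, relaxed molecules of the two sides at ωB97M-V/def2-TZVP//B3LYP-D3(BJ)/def2-SVP in the gas phase for the isopropyl member, -55.9 kcal/mol, and that for the methoxymethyl member, -56.2 kcal/mol, are about the same. A second pair of barriers belongs to this step: the barrier in electronic energy above the separated molecules at B3LYP-D3(BJ)/def2-SVP in the gas phase for the isopropyl member, 14.0 kcal/mol, and that for the methoxymethyl member, 14.2 kcal/mol, are about the same.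

Does the O6-C4 distance at the transition state go along with the barrier here?

In this pair the lower barrier in electronic energy above the separated molecules at ωB97M-V/def2-TZVP//B3LYP-D3(BJ)/def2-SVP in the gas phase goes with the shorter O6-C4 distance at the transition state.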